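Look at the two partners first. In `CO[c:5]1[cH:4][cH:3][cH:8]o1` a methoxy group sits on C5, right next to the ring oxygen, while C8 on the other side of that oxygen carries only a hydrogen. In `N#Cc1cccc([CH:1]=[O:9])c1` the aldehyde carbon C1 carries a hydrogen and a benzene ring, and that ring has a cyano group meta to the aldehyde. The reaction as drawn is `CO[c:5]1o[cH:8][cH:3][cH:4]1.N#Cc1cccc([CH:1]=[O:9])c1>>CO[C@@:5]12O[C@@H:8]([CH:3]=[CH:4]1)[C@@H:1](c1cccc(C#N)c1)[O:9]2`. As drawn, from left to right, this step is a hetero-Diels-Alder reaction of a diene with a heterodienophile. Two bonds form, C8-C1 and C5-O9. C1-O9 drops to a single bond, C3-C4 rises to a double bond, and C8-C3 and C4-C5 drop to single bonds. C5 ends up carrying the methoxy group and two oxygens, O9 and the old ring oxygen. At the transition state the reacting atoms form a ring of six atoms, in the endo arrangement.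

The forecaster reasoned that the methoxy group would push electrons into the furan ring and the cyano group would make C1 more eager to take them. It reasoned that this push and pull should bring the barrier down from that of an unactivated furan. It thought that losing the furan ring's stabilisation at the transition state would keep the barrier up. The forecaster judged that the new single bonds must pay for the carbonyl pi bond, the furan ring's stabilisation and the conjugation of the aldehyde with the benzene ring. It expected these costs to roughly cancel, with the product ending slightly below the separated molecules.

For the energies, what follows is electronic energy at ωB97M-V/def2-TZVP on geometries from B3LYP-D3(BJ)/def2-SVP in the gas phase, with each barrier counted from the separated molecules, wherever nothing else is named. For this saddle point the calculation gives a barrier that comes to 13.2 kcal/mol in electronic energy above the separated molecules at ωB97M-V/def2-TZVP//B3LYP-D3(BJ)/def2-SVP in the gas phase. The blind forecast of 26.0 kcal/mol for the barrier in electronic energy above the separated molecules at ωB97M-V/def2-TZVP//B3LYP-D3(BJ)/def2-SVP in the gas phase lies 12.8 kcal/mol over the calculated value.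

Zero-point energy brings a barrier that comes to 14.5 kcal/mol in electronic energy with zero-point energy above the separated molecules at ωB97M-V/def2-TZVP//B3LYP-D3(BJ)/def2-SVP in the gas phase. Enthalpy shows a barrier that comes to 13.9 kcal/mol in enthalpy above the separated molecules at ωB97M-V/def2-TZVP//B3LYP-D3(BJ)/def2-SVP in the gas phase. Free energy, with every vibration treated as harmonic, gives a barrier that comes to 28.0 kcal/mol in free energy (harmonic, 1 atm) above the separated molecules at ωB97M-V/def2-TZVP//B3LYP-D3(BJ)/def2-SVP in the gas phase. The treatment of low modes after Grimme places each vibration's entropy between that of a harmonic oscillator and that of a free rotor, closer to the rotor the softer the vibration, and it leaves zero-point energy and enthalpy harmonic. With that treatment the saddle point has a barrier that comes to 28.9 kcal/mol in free energy (low modes after Grimme, 1 atm) above the separated molecules at ωB97M-V/def2-TZVP//B3LYP-D3(BJ)/def2-SVP in the gas phase. A change of standard state turns the harmonic figure into a barrier that comes to 26.1 kcal/mol in free energy (harmonic, 1 M) above the separated molecules at ωB97M-V/def2-TZVP//B3LYP-D3(BJ)/def2-SVP in the gas phase. The low-mode figure has as its counterpart a barrier that comes to 27.0 kcal/mol in free energy (low modes after Grimme, 1 M) above the separated molecules at ωB97M-V/def2-TZVP//B3LYP-D3(BJ)/def2-SVP in the gas phase.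

The step closes with a reaction energy of 0.7 kcal/mol in electronic energy between the minima at the two ends of the path at ωB97M-V/def2-TZVP//B3LYP-D3(BJ)/def2-SVP in the gas phase. The calculation also reports a reaction energy of 9.2 kcal/mol in electronic energy between the minima at the two ends of the path at B3LYP-D3(BJ)/def2-SVP in the gas phase. The separated molecules show a reaction energy of -4.9 kcal/mol in electronic energy between the separate, relaxed molecules of the two sides at ωB97M-V/def2-TZVP//B3LYP-D3(BJ)/def2-SVP in the gas phase. The blind forecast of -3.0 kcal/mol for the reaction energy in electronic energy between the separate, relaxed molecules of the two sides at ωB97M-V/def2-TZVP//B3LYP-D3(BJ)/def2-SVP in the gas phase lies 1.9 kcal/mol over the calculated value and counts as a hit.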